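What could the forecaster see? Only the structures, the bonds that change, the level, the medium and the question put to it. What could it not see? Any number of the calculation. I start where it started, with the drawing.

`CC(=O)c1ccc(C[S:5][O:2][CH2:7][C:9]#[CH:4])cc1>>CC(=O)c1ccc(C[S@@:5]([CH:4]=[C:9]=[CH2:7])=[O:2])cc1`

The step drawn here, read from left to right, is a [2,3]-sigmatropic rearrangement of a propargylic sulfenate to an allenyl sulfoxide.

I read the left side first. A benzene ring carries an acetyl group and, across from it, a methylene group. That methylene holds S5. S5 is bonded to O2. O2 is bonded to C7, a second methylene carbon. C7 is bonded to C9, and C9 is triply bonded to C4, which carries one hydrogen. Now the right side. S5 keeps the benzylic methylene and keeps O2, now drawn with a double bond. C4 sits on sulfur. C4, C9 and C7 make up the allene, with C7 as its methylene end. The ring and the acetyl group look the same on both sides.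

I commit to the bookkeeping. C4-S5 forms. C7-O2 breaks. C9-C7 is drawn single on the left and double on the right. O2-S5 is drawn the same way. C4-C9 is drawn triple on the left and double on the right. S5, O2, C7, C9 and C4 lie in one chain, so the new bond closes a ring of five atoms.

Now the forecaster's line of thought. The forecaster reasoned that a weak sulfur-oxygen single bond and a labile carbon-oxygen bond would be traded for a strong sulfur-oxygen double bond and a carbon-sulfur bond. The forecaster concluded that the step should be clearly exergonic. The forecaster argued that this would place the transition state early. It expected C4-S5 to be long, since a sulfur bond would run long anyway and the saddle point would come early. It expected C7-O2 to be stretched only moderately. The forecaster assumed a low intrinsic barrier for a cyclic shift of this kind. The forecaster inferred its figure for the barrier from that and from the favourable driving force.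

I turn to the calculation. Energies are given in free energy (low modes after Grimme, 1 atm) at ωB97M-V/def2-TZVP//B3LYP-D3(BJ)/def2-SVP in the gas phase, unless something else is named, and a barrier is counted from the reactant at its lowest located minimum. I begin with the two ends of the step and write down a -5.7 kcal/mol reaction energy in free energy (low modes after Grimme, 1 atm) between the separate, relaxed molecules of the two sides at ωB97M-V/def2-TZVP//B3LYP-D3(BJ)/def2-SVP in the gas phase.

How high is the climb? The calculation gives a barrier in free energy (low modes after Grimme, 1 atm) above the reactant at its lowest located minimum at ωB97M-V/def2-TZVP//B3LYP-D3(BJ)/def2-SVP in the gas phase that comes to 22.7 kcal/mol. The blind forecast of 16.0 kcal/mol for the barrier in free energy (low modes after Grimme, 1 atm) above the reactant at its lowest located minimum at ωB97M-V/def2-TZVP//B3LYP-D3(BJ)/def2-SVP in the gas phase was 6.7 kcal/mol too low.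

Now the geometry of the reacting bonds. The new bond comes out as C4-S5 at 1.83 Å at the product end of the path. Beside that I set C4-S5 at 2.35 Å at the transition state. The forecast of 2.45 Å for C4-S5 was 0.10 Å too long, which counts as a hit.

On to the oxygen side. It begins with C7-O2 at 1.43 Å at the reactant end of the path. Against that stands C7-O2 at 1.86 Å at the transition state. The forecast of 1.90 Å for C7-O2 was 0.04 Å too long, which counts as a hit.

Lengths are one measure. I want a second. Bond orders are Wiberg bond orders in the IAO basis and charges are IAO charges, at B3LYP-D3(BJ)/def2-SVP. The two reacting bonds carry C4-S5 with a bond order of 0.37 at the transition state and C7-O2 with a bond order of 0.51. Beside them I place C9-C7 with a bond order of 1.38, O2-S5 with a bond order of 1.13 and C4-C9 with a bond order of 2.40.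

Charges next, each atom from its start. I note 0.33 e on S5 at the reactant end of the path and -0.50 e on O2. Then come 0.64 e on S5 at the transition state and -0.63 e on O2. The two carbon ends of the chain begin with -0.21 e on C4 at the reactant end of the path and -0.05 e on C7. Then come -0.24 e on C4 at the transition state and -0.13 e on C7.

One question remains: how far has each bond come? C4-S5 stands at 45% of its change in bond order, and C7-O2 stands at 47% of its change in bond order. On average the two forming and breaking bonds stand at 46% of their change in bond order. The optimised structure has a synchronicity of 0.98 at the transition state. At the transition state, C7-O2 and C4-S5 are about equally far along. The path runs in one stage. The blind forecast that the transition state would be early does not hold: the saddle point is central.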